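The bonds to be made and broken are those between the named atoms of `c1coc([C@@:7]2([N+:5](=[O:4])[O-:1])CCCCC[CH2:8]2)c1>>[O:4]=[N:5][OH:1].c1coc([C:7]2=[CH:8]CCCCC2)c1`. The step drawn here, read from left to right, is a five-centre loss of nitrous acid from a nitroalkane.

On the left stands a single molecule, a cycloheptane ring whose C7 carries both a nitro group and a furan ring. The furan ring is five-membered, holds one oxygen, and is joined to C7 through the ring carbon next to that oxygen. C7 bears no hydrogen: its four bonds are to N5, to the furan carbon, to C8 and to the ring methylene on its other side. C8 is itself a ring methylene, with H8 as one of its two hydrogens. In the nitro group, N5 has a formal positive charge, a double bond to O4 and a single bond to O1, and O1 has a formal negative charge. On the right stand two molecules. One is nitrous acid, in which N5 is neutral, with a double bond to O4 and a single bond to O1, and O1 bears the former H8. The other is a cycloheptene carrying the furan ring at C7, with C7 and C8 as the two alkene carbons and one hydrogen on C8. The new bond is H8-O1. H8-C8 and C7-N5 break, and C8-C7 rises to a double bond.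

By reaction energy is meant the difference between the separate, relaxed molecules of the two sides; the comparison is of electronic energies in the gas phase; both levels are run on one set of geometries, from B3LYP-D3(BJ)/def2-SVP. For this step the calculation gives a reaction energy of 17.3 kcal/mol at B3LYP-D3(BJ)/def2-SVP and of 13.6 kcal/mol at ωB97M-V/def2-TZVP: the reaction energy shifts by -3.7 kcal/mol. Within the class, over 66 counted steps, the shift has its median at -5.2 kcal/mol; -6.1 kcal/mol to -4.2 kcal/mol holds eight of ten; this step, one of those counted, lies over that span. Given a further step of the class, take 5.2 kcal/mol off its reaction energy at B3LYP-D3(BJ)/def2-SVP to estimate the one at ωB97M-V/def2-TZVP, allowing 1.0 kcal/mol (how far that span reaches from its median); what the margin covers is the shift's spread among the counted steps, not the error of either level. Applied to this step, the rule turns 17.3 kcal/mol into 12.1 kcal/mol (less 5.2 kcal/mol), against 13.6 kcal/mol at ωB97M-V/def2-TZVP, 1.5 kcal/mol away, outside the margin.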